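Student: Which bonds change when this ylide meets this cyclopentene, and how high is the barrier of the step?

Tutor: Start with the drawing: `[CH:9]#[N+:1][CH2-:5].COC(OC)[C:8]1=[CH:6]CCC1>>COC(OC)[C@:8]12CCC[C@H:6]1[CH:9]=[N:1][CH2:5]2`. As drawn, from left to right, this step is a 1,3-dipolar cycloaddition of a nitrile ylide to an alkene. The ylide is a chain of three atoms: C9 carries one hydrogen and a triple bond to N1, N1 bears the formal positive charge, and C5 is a methylene end with the formal negative charge. The alkene partner is a five-membered carbocycle with its double bond between C8 and C6. C8 carries the dimethoxymethyl group and a ring methylene; C6 carries one hydrogen and a ring methylene. Two bonds form: C9-C6 joins the hydrogen-bearing end of the ylide to the hydrogen-bearing alkene carbon, and C5-C8 joins the methylene end to the substituted alkene carbon. C6-C8 drops to a single bond. New in the product is a second five-membered ring, made of C5, N1, C9, C6 and C8 and fused to the carbocycle along C6-C8, with a carbon-nitrogen double bond at C9 and no formal charges. C8 now bears four carbon neighbours, the dimethoxymethyl carbon among them; C6 bears three carbons and one hydrogen. B3LYP-D3(BJ)/def2-SVP for energies, geometries and harmonic frequencies alike, ideal gases at 298.15 K and 1 atm each; in this class two molecules meet at the saddle point, and barriers count from the separated molecules. Zero-point energy, thermal enthalpy and entropy all change on the way up; the first two changes, and minus the temperature times the third, make the electronic barrier a free energy of activation. This step has an electronic barrier of 7.0 kcal/mol; in free energy it stands at 21.4 kcal/mol: a correction of +14.4 kcal/mol. At the saddle point the two partners travel and tumble as one body; the free motion that is lost shows in the entropy term, +13.4 kcal/mol by itself. With 250 of the class's steps counted the median correction is +13.2 kcal/mol; four in five range from +12.6 kcal/mol to +13.9 kcal/mol; the step told here lies over that range. A margin of 0.7 kcal/mol around the electronic barrier plus 13.2 kcal/mol took in at least four in five of these steps: keep it for a further step. Tried on this step: 7.0 kcal/mol and 13.2 kcal/mol add up to 20.2 kcal/mol; the calculation gives 21.4 kcal/mol: 1.2 kcal/mol off, outside the margin.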